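What could the forecaster see, and what was hidden from it? It saw the drawn structures, the list of bonds that change, the method and the medium. It saw no computed number. I start from the same place.

The reaction as drawn is `[Br-:1].CC[CH:5](CC)[Br:2]>>CC[CH:5](CC)[Br:1].[Br-:2]`. A free ion with a formal negative charge meets an alkyl bromide. C5 bears one hydrogen, two ethyl groups and Br2. The bond Br1-C5 forms. The bond C5-Br2 breaks. The product is drawn just like the starting bromide, with the labels on the two bromine atoms swapped. The ion that leaves is drawn just like the ion that came. Names next: partner A is `[Br-]`, which bears Br1, and partner B is `CCC(Br)CC`, which bears Br2 and C5.

Now the forecast, retold before I look at anything computed. The forecaster reasoned that the entering and the leaving group are the same kind of atom. It reasoned that the transition state should therefore be symmetric, with the two carbon-bromine distances equal. A central position was what it expected from that symmetry. For the lengths, the forecaster assumed a usual ground-state bond and a usual stretch for a symmetric halide exchange. It thought that the two ethyl groups would push both partial bonds outward. It also thought that these groups would feed some charge into the reacting carbon, which should lengthen both bonds again. The same length was guessed for both bonds. For the barrier, the forecaster argued that the polar medium would favour the compact free ion over a transition state with its charge spread across two bromine atoms. It concluded that the climb from the separated molecules should be felt. It expected the secondary carbon to cost extra relative to a methyl substrate.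

That is all of the reasoning. I move on to the calculation, and I take geometry before energy.

I begin with the bond that is already there. The optimised starting bromide has C5-Br2 at 2.03 Å at the reactant end of the path. How long is this bond at the saddle point? The optimised saddle point has C5-Br2 at 2.81 Å at the transition state. On this breaking bond, the forecast of 2.52 Å for C5-Br2 was 0.29 Å too short.

Next the new bond. In the same structure I find Br1-C5 at 2.81 Å. The forecast of 2.52 Å for Br1-C5 was 0.29 Å too short. Side by side, Br1-C5 at the transition state, 2.81 Å, and C5-Br2, 2.81 Å, are about the same. One more item of geometry: the three reacting atoms enclose an angle Br1-C5-Br2 of 149° at the transition state. The saddle point is marked by a single imaginary frequency of 238i cm-1. In that mode, Br1-C5 makes up 50% of the stretching of the two forming and breaking bonds in the imaginary mode, and C5-Br2 makes up 50% of the stretching of the two forming and breaking bonds in the imaginary mode.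

Lengths are one measure. Bond orders are another, and I need a convention for them: the bond orders are of Wiberg's kind, in the IAO basis and the charges are IAO charges, at B3LYP-D3(BJ)/ma-def2-SVP (with p functions on hydrogen). The saddle point shows a bond order of 0.28 for Br1-C5 at the transition state and a bond order of 0.28 for C5-Br2. How far along is the change as a whole? On average the two forming and breaking bonds stand at 50% of their change in bond order. Where does that place the saddle point on the path? The blind forecast that the transition state would be central holds: this is a central transition state.

I check the charges on the two bromine atoms, each against its own start. The incoming atom begins as Br1 with a charge of -0.98 e at the reactant end of the path and reaches the saddle point as Br1 with a charge of -0.77 e at the transition state. The leaving atom begins as Br2 with a charge of -0.20 e at the reactant end of the path and arrives as Br2 with a charge of -0.77 e at the transition state.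

Now energy. I fix the convention once: the level is ωB97M-V/def2-TZVP//B3LYP-D3(BJ)/ma-def2-SVP (with p functions on hydrogen) in a conductor-like polarizable continuum model of acetonitrile and the energies are given in electronic energy, unless something else is named; a barrier is counted from the separated molecules; the geometries were optimised in that medium too. What does it cost to bring each partner into its shape at the saddle point? The electronic distortion energy of partner A at B3LYP-D3(BJ)/ma-def2-SVP (with p functions on hydrogen) in a conductor-like polarizable continuum model of acetonitrile, 0.0 kcal/mol, is smaller than that of partner B, 21.7 kcal/mol. Against that cost stands an electronic interaction energy of -7.7 kcal/mol between the two distorted partners at the transition state at B3LYP-D3(BJ)/ma-def2-SVP (with p functions on hydrogen) in a conductor-like polarizable continuum model of acetonitrile. At the level of the geometry the climb comes out as a barrier in electronic energy above the separated molecules at B3LYP-D3(BJ)/ma-def2-SVP (with p functions on hydrogen) in a conductor-like polarizable continuum model of acetonitrile that comes to 14.1 kcal/mol. The two sides of the equation are drawn alike, and the calculation returns a reaction energy in electronic energy between the separate, relaxed molecules of the two sides at ωB97M-V/def2-TZVP//B3LYP-D3(BJ)/ma-def2-SVP (with p functions on hydrogen) in a conductor-like polarizable continuum model of acetonitrile that comes to 0.0 kcal/mol.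

One question is left, the height of the climb. The refined energies yield a barrier in electronic energy above the separated molecules at ωB97M-V/def2-TZVP//B3LYP-D3(BJ)/ma-def2-SVP (with p functions on hydrogen) in a conductor-like polarizable continuum model of acetonitrile that comes to 17.5 kcal/mol. On that number, the blind forecast of 22.0 kcal/mol for the barrier in electronic energy above the separated molecules at ωB97M-V/def2-TZVP//B3LYP-D3(BJ)/ma-def2-SVP (with p functions on hydrogen) in a conductor-like polarizable continuum model of acetonitrile was 4.5 kcal/mol too high.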